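The first thought on seeing `CC(C)C[C:8]1(C)[O:6][NH:9]1>>CC(C)C/[C:8](C)=[NH+:9]\[O-:6]` would be of a ring opening: the three-membered ring of C8, O6 and N9 was expected to open by cleavage of its single carbon-oxygen bond. The drawing supplies the remaining details. C8 is bonded to O6 and N9 and also carries a methyl group and an isobutyl group. N9 carries one hydrogen and keeps it on the open side. In the open form `C/[C:8](CC(C)C)=[NH+:9]/[O-:6]`, C8 retains both alkyl groups and O6 is attached to N9 alone. The open form is drawn with a positive charge on N9 and a negative charge on O6. C8-O6 breaks, and C8-N9 rises to a double bond.

The forecaster reasoned that the electrons of the breaking bond and the nitrogen lone pair would reorganise into a new pi system. The forecaster argued that the small ring should lower the cost of stretching the carbon-oxygen bond. It reasoned that a polar bond to oxygen had to be broken, and it thought that the charge separation of the open form would be poorly stabilised. The forecaster expected the methyl and isobutyl groups on C8 to help by stabilising positive character at that carbon as the bond lengthened. The forecaster concluded that the costs would outweigh this help.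

The forecaster pictured a concerted opening with the new pi system only partly developed at the saddle point. It assumed that the open form would lie not greatly below the ring in energy, and it concluded that the transition state should stand midway along the path. The forecaster expected C8-O6 to begin near a normal single-bond length and to end as a non-bonded contact, so the bond should be stretched to a point between the two.

For the energies, barriers are counted from the minimum at the reactant end of the path; unless something else is named they are given in electronic energy, in the gas phase, at ωB97M-V/def2-TZVP//B3LYP-D3(BJ)/def2-SVP. The ring opening has a barrier in electronic energy above the minimum at the reactant end of the path at ωB97M-V/def2-TZVP//B3LYP-D3(BJ)/def2-SVP in the gas phase that comes to 44.1 kcal/mol. The blind forecast of 28.0 kcal/mol for the barrier in electronic energy above the minimum at the reactant end of the path at ωB97M-V/def2-TZVP//B3LYP-D3(BJ)/def2-SVP in the gas phase was 16.1 kcal/mol too low. The step as a whole has a reaction energy of -5.2 kcal/mol in electronic energy between the minima at the two ends of the path at ωB97M-V/def2-TZVP//B3LYP-D3(BJ)/def2-SVP in the gas phase.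

The optimised structure at the top of the climb has a single imaginary frequency of 713i cm-1. Along the path the bonds change in one stage. For the bond that breaks, the geometry runs from a C8-O6 distance of 1.40 Å at the reactant end of the path to a C8-O6 distance of 2.02 Å at the transition state. The forecast of 1.95 Å for C8-O6 was 0.07 Å too short, which counts as a hit.

Next comes the electronic description of the three ring bonds, and here the charges are IAO charges and the bond orders are of Wiberg's kind, in the IAO basis, at B3LYP-D3(BJ)/def2-SVP. The calculation assigns a C8-O6 bond order of 0.41 at the transition state, a C8-N9 bond order of 1.32 and an N9-O6 bond order of 1.02. C8-O6 has covered 89% of the way to its product bond order. The blind forecast that the transition state would be central does not hold: the saddle point is late.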